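The bonds to be made and broken are named by the atom labels of the reaction as drawn: `C[Se@:8](=[O:4])[C@:3](C)(CCC1CC1)[CH3:9]>>C[Se:8][OH:4].C[C:3](CCC1CC1)=[CH2:9]`. The step drawn here, read from left to right, is a selenoxide syn elimination. H9-O4 forms. H9-C9 breaks, and C3-Se8 breaks. In the reactant, the selenium atom Se8 has three partners: a methyl group, O4 through a double bond, and C3. C3 bears Se8, a methyl group without a label, the methyl carbon C9 and a two-carbon chain. That chain ends on a three-membered carbon ring. H9 is one of the three hydrogens on C9. It passes from C9 to O4. One product, `C[Se:8][OH:4]`, has a methyl group and the hydroxyl group of O4 and H9 on Se8, and selenium and oxygen are drawn with a single bond between them. The other product, `[CH2:9]=[C:3](C)CCC1CC1`, is an alkene. C9-C3 rises to a double bond. C9 is a methylene end with two hydrogens. C3 carries, beside C9, the unlabelled methyl group and the chain with its ring. A reaction energy is the difference between the separate, relaxed molecules of the two sides; both levels are run on one set of geometries, from B3LYP-D3(BJ)/def2-SVP; electronic energies in the gas phase are used throughout. The reaction energy of this step is -5.2 kcal/mol at B3LYP/def2-SVP, 3.4 kcal/mol at B3LYP-D3(BJ)/def2-SVP: a shift of +8.6 kcal/mol; the two levels give the reaction energy opposite signs. Among the 99 steps counted for this class, the median shift is +8.2 kcal/mol, with eight of ten between +6.4 kcal/mol and +11.7 kcal/mol; this step, one of those counted, lies inside that span. With a further step of this class in hand, add 8.2 kcal/mol to the value at B3LYP/def2-SVP, and the result estimates that step's reaction energy at B3LYP-D3(BJ)/def2-SVP, with a margin of 3.5 kcal/mol, as far as that span reaches from the median; it is the shift's spread that the margin measures: how near either level comes to the true value is another matter. Worked on this step, -5.2 kcal/mol plus 8.2 kcal/mol makes 3.0 kcal/mol; the calculation at B3LYP-D3(BJ)/def2-SVP has 3.4 kcal/mol; the two values lie 0.4 kcal/mol apart, inside the margin.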